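A: On seeing `[H]/N=[C:1](/[O:5][CH:2]=[O:7])[CH2:3]C`, the forecaster thought of a single fragmentation. It pictured H2 passing from C2 to C3 while the molecule comes apart around it.

B: Let us fix what the drawn structures demand. C3-H2 forms. C2-H2, C3-C1 and C2-O5 break. What leaves?

A: Three fragments: `[C-:2]#[O+:7]` from the formyl carbon, `CC` from the ethyl group with H2 added, and `N=[C:1]=[O:5]` from C1, O5 and the nitrogen.

B: How did the forecaster get from there to a barrier?

A: The forecaster reasoned that breaking three strong sigma bonds in one motion should be demanding. It thought a saturated carbon would be a poor acceptor for the hydrogen. The forecaster judged C3-C1 to be a strong bond with no special weakening, so the cost should lie above that of an ordinary ester elimination. The closed-shell products were expected to help the overall energy, but the forecaster thought the barrier would stay large.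

B: And the geometry at the saddle point?

A: The forecaster expected the hydrogen to be roughly midway in its transfer, with C2-H2 stretched. It thought C3-C1 would be substantially but incompletely broken. Weighing the partly made against the partly broken bonds, the forecaster concluded that the transition state would be central.

B: Then to the optimised structures, hydrogen to begin with.

A: The formyl hydrogen starts from a C2-H2 distance of 1.11 Å at the reactant end of the path, and the saddle point has a C2-H2 distance of 1.34 Å at the transition state. On that distance, the forecast of 1.45 Å for C2-H2 was 0.11 Å too long, which counts as a hit.

B: What of the acceptor side of the transfer?

A: There the calculation finds that C3-H2 at the transition state, 1.41 Å, is longer than C2-H2, 1.34 Å.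

B: Now the carbon-carbon bond.

A: The reactant shows a C3-C1 distance of 1.51 Å at the reactant end of the path, and the saddle point shows a C3-C1 distance of 2.11 Å at the transition state. The forecast of 2.05 Å for C3-C1 was 0.06 Å too short, which counts as a hit.

B: How far have the bonds come in bond order? State the convention.

A: Here by bond order is meant the Wiberg bond order in the IAO basis, by charge the IAO charge, at B3LYP-D3(BJ)/def2-SVP. On that scale C3-H2 has covered 38% of the way to its product bond order at the transition state, and C2-H2 has covered 42% of the way to its product bond order.

B: And the two heavy-atom bonds?

A: In the computed structure C3-C1 has covered 58% of the way to its product bond order, and C2-O5 has covered 55% of the way to its product bond order. Over the set, the four forming and breaking bonds have made 48% of their change in bond order on average.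

B: Where does that place the saddle point along the path?

A: As to its position, the blind forecast that the transition state would be central holds: the transition state is central.

B: That leaves the energy. Give the convention, then the height.

A: For what comes next, energies are given in electronic energy at ωB97M-V/def2-TZVP//B3LYP-D3(BJ)/def2-SVP in the gas phase, unless something else is named, and a barrier is counted from the minimum at the reactant end of the path. The climb from `[H]/N=C(\CC)OC=O` comes out as an 87.1 kcal/mol barrier in electronic energy above the minimum at the reactant end of the path at ωB97M-V/def2-TZVP//B3LYP-D3(BJ)/def2-SVP in the gas phase. Against this number, the blind forecast of 75.0 kcal/mol for the barrier in electronic energy above the minimum at the reactant end of the path at ωB97M-V/def2-TZVP//B3LYP-D3(BJ)/def2-SVP in the gas phase was 12.1 kcal/mol too low.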